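Student: When somebody quotes "the barrier" of this cycloaddition, which number is meant?

Tutor: Start with the structures. In the diazo compound `CC[C:9](C)=[N+:2]=[N-:5]` the carbon C9 bears an ethyl and a methyl group and is joined to N2, which is joined to the terminal N5. In the alkyne `C[C:4]#[CH:1]` C4 bears a methyl group and C1 bears only a hydrogen. The bonds C9-C1 and N5-C4 form, and the product `CC[C@@:9]1(C)[N:2]=[N:5][C:4](C)=[CH:1]1` is a ring of five atoms in which C9 has four single bonds.

From these structures alone, the forecaster reasoned that the alkyl groups on C9 push electron density into the diazo unit and make its carbon end a better nucleophile. It reasoned that the same groups get in the way of the approach and would have to bend toward a tetrahedral arrangement, which should cost energy. The methyl group on C4 was thought to add a further cost, so the forecaster expected a barrier somewhat above that of the unsubstituted parent case. For the reaction energy, the forecaster argued that two pi bonds are traded for two sigma bonds with no bond wholly broken, so the step should release much energy. It thought that the support which the alkyl groups lend the diazo compound would be lost in the product.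

Now a convention is needed: the level is ωB97M-V/def2-TZVP//B3LYP-D3(BJ)/def2-SVP in the gas phase and the energies are given in electronic energy, unless something else is named; a barrier is counted from the separated molecules. At the saddle point, where the reacting atoms form a ring of five atoms, the calculation finds a 13.4 kcal/mol barrier in electronic energy above the separated molecules at ωB97M-V/def2-TZVP//B3LYP-D3(BJ)/def2-SVP in the gas phase. On the height of that climb, the blind forecast of 15.0 kcal/mol for the barrier in electronic energy above the separated molecules at ωB97M-V/def2-TZVP//B3LYP-D3(BJ)/def2-SVP in the gas phase was 1.6 kcal/mol too high, which counts as a hit. Across the whole step the computed result is a reaction energy in electronic energy between the separate, relaxed molecules of the two sides at ωB97M-V/def2-TZVP//B3LYP-D3(BJ)/def2-SVP in the gas phase that comes to -60.0 kcal/mol. The blind forecast of -42.0 kcal/mol for the reaction energy in electronic energy between the separate, relaxed molecules of the two sides at ωB97M-V/def2-TZVP//B3LYP-D3(BJ)/def2-SVP in the gas phase was 18.0 kcal/mol too high.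

The same saddle point carries other numbers. As a next kind of energy, going from electronic energy to electronic energy with zero-point energy at B3LYP-D3(BJ)/def2-SVP in the gas phase raises the barrier, counted from the separated molecules, by 1.1 kcal/mol. For the enthalpy, going from electronic energy to enthalpy at B3LYP-D3(BJ)/def2-SVP in the gas phase moves the barrier, counted from the separated molecules, by 0.4 kcal/mol, which counts as about the same. Then comes the free energy: going from electronic energy to free energy (harmonic, 1 atm) at B3LYP-D3(BJ)/def2-SVP in the gas phase raises the barrier, counted from the separated molecules, by 12.6 kcal/mol. There is also the treatment of low modes after Grimme, in which each vibration's entropy lies between that of a harmonic oscillator and that of a free rotor, closer to the rotor the softer the vibration, while zero-point energy and enthalpy stay harmonic. With it, going from electronic energy to free energy (low modes after Grimme, 1 atm) at B3LYP-D3(BJ)/def2-SVP in the gas phase raises the barrier, counted from the separated molecules, by 12.8 kcal/mol. Changing the standard state, the harmonic treatment yields a 24.2 kcal/mol barrier in free energy (harmonic, 1 M) above the separated molecules at ωB97M-V/def2-TZVP//B3LYP-D3(BJ)/def2-SVP in the gas phase.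

Last comes the starting point of the count. The two partners can form a complex, and from there the calculation has a 16.6 kcal/mol barrier in electronic energy above the complex of the two partners at ωB97M-V/def2-TZVP//B3LYP-D3(BJ)/def2-SVP in the gas phase. At the level of the geometry, counted from the complex of the two partners the barrier in electronic energy at B3LYP-D3(BJ)/def2-SVP in the gas phase is 4.8 kcal/mol higher than counted from the separated molecules. One caution: in a basis of this size each partner borrows the other's basis functions once the two are close, which lowers the complex and the transition state by a few kcal/mol against the separated molecules (basis-set superposition).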